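Look at the reacting atoms as drawn: in acetic acid, `C[C:1](O)=[O:2]`, the carbonyl carbon C1 carries a methyl group and a hydroxyl group besides its double bond to O2; in the enol `C/[CH:9]=[CH:4]/O`, the alkene carbon C9 carries a methyl group and a hydrogen, and the alkene carbon C4 carries a hydroxyl group and a hydrogen. The reaction as drawn: `C[C:1](O)=[O:2].C/[CH:9]=[CH:4]/O>>C[C@:1]1(O)[O:2][C@@H:9](C)[C@@H:4]1O`. This step is classed by the bonds that change in it: a carbon-carbon bond forms, a carbon-oxygen bond forms, a carbon-carbon double bond becomes a single bond and a carbon-oxygen double bond becomes a single bond; the other members are steps that start from two molecules, taken from a public data set and computed anew, that share this pattern. Of a structure only the changing bonds, and which of them have an atom in common, decide on membership; 10 non-hydrogen atoms is the largest member's size.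

Two molecules go in, one comes out. Two bonds form, C1-C4 and O2-C9, each joining an atom of the acid to an atom of the enol. C4-C9 drops to a single bond, and C1-O2 drops to a single bond. Note the pairing: the acid's carbonyl carbon meets the enol carbon with the hydroxyl group, and the carbonyl oxygen meets the enol carbon with the methyl group. At the saddle point the reacting atoms form a ring of four atoms.

The product is an oxetane, a four-membered ring with O2 as its one oxygen. C1 now bears a methyl group, a hydroxyl group, O2 and C4; C9 bears O2, a methyl group and a hydrogen; C4 bears a hydroxyl group and a hydrogen. C1, C9 and C4 are all stereocentres as drawn.

On geometries from B3LYP-D3(BJ)/def2-SVP throughout: electronic energies in the gas phase, with barriers from the separated molecules. The barrier of this step: 68.0 kcal/mol at B3LYP/def2-SVP; 62.1 kcal/mol at B3LYP-D3(BJ)/def2-SVP; the move, -5.9 kcal/mol. Of its class 193 steps are computed alike: for them that move has a median of -5.7 kcal/mol, and eight of ten lie between -7.1 kcal/mol and -4.8 kcal/mol: this step lies inside that span. The barrier at B3LYP/def2-SVP with the class's median added came within 1.4 kcal/mol of the barrier at B3LYP-D3(BJ)/def2-SVP in eight of ten or more of these steps: allow for as much on a next step of the class. With nothing added this step's barriers at B3LYP/def2-SVP and at B3LYP-D3(BJ)/def2-SVP lie 5.9 kcal/mol apart; once the median is added the distance is 0.2 kcal/mol (the sum: 62.3 kcal/mol): within the allowance. This step is itself among the 193 steps counted.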